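How high is the barrier for swinging one ring past the other in this molecule? Time to look at the drawing.

`c1(cc2[c:8]([c:4]([n:5]([CH:1]3CCCC3)c2cc1OC(F)F)-[c:6]1[cH:9]cc(c[c:11]1[F:7])NS(C(C)(C)C)(=O)=O)[C:10]([NH2:3])=O)F`

The moving part is C4-C6, which ties the five-membered ring of the indole core to the six-membered ring carrying F7 and the sulfonamide group. No bond forms or breaks: this is a turn around the bond linking two aromatic rings, through the flat form. Next to the axis, N5 bears a branched alkyl carbon, C8 bears an acyl carbon, C9 bears a hydrogen and C11 bears a fluorine. In the flat form C8 lines up with C9, and N5 with C11. Structures and energies rest on the neural network potential OrbMol v2.

The forecaster saw that both neighbours of C4 were substituted, with the cyclopentyl group on N5 and the carboxamide on C8, and pictured a strongly twisted start. The forecaster stopped short of perpendicular, reasoning that the amide could gain a little weak attraction to the aryl face and that its hydrogens might reach toward the fluorine or the ring. In the flat passage, F7 pressing against the cyclopentyl group looked like the worse contact, softened if that ring turned its methine hydrogen H1 toward the fluorine, though the ring carbons still crowded nearby. On the other edge, H9 met the amide carbon C10, and the forecaster reasoned that the amide could turn almost perpendicular to the indole and relieve much of that strain, at the cost of its conjugation. The forecaster also judged that the five-membered ring splayed its substituents outward and that fluorine was small, which made the passage milder than in a comparable biaryl built from two six-membered rings. Angle bending and out-of-plane bending were taken to absorb part of the strain, while flattening gained a little conjugation, and the forecaster settled on a substantial but not locked barrier.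

Now for the calculation, starting with the geometry. The angle between the two ring planes goes from about 65° in the form it leaves to 12° at the saddle point and to about 65° in the form it reaches. The guess of 65° for the twist at the start met the computed value. The torsion C8-C4-C6-C11 is 179° at the saddle point. The potential was trained to match ωB97M-V with def2-TZVPD. At the saddle point, where C8 meets C9, C10···H9 is down to 2.21 Å, and on the edge where N5 faces C11, the closest contact at the saddle point is H1···F7 at 1.94 Å. C8-C10 turns as well on the way. C4-C6 passes from 1.48 Å in the form it leaves to 1.49 Å in the transition state and to 1.47 Å in the form it reaches, and the angle N5-C4-C6 passes from 121° through 126° at the saddle to 122°.

Next come the energies. The scale is gas-phase electronic energy, from the first minimum. The rotation crosses a saddle point 20.3 kcal/mol above the start. The barrier comes from one starting conformer. The end minus the start is 0.3 kcal/mol, too little to call one the lower. The passage with C8 facing C11 was not computed. The forecast of 16.0 kcal/mol for the barrier turned out 4.3 kcal/mol too low.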